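Methoxy member: `CO/[CH:9]=[CH:2]\[CH:7]=[CH2:6].O=C/[CH:4]=[CH:5]/Cl>>CO[C@@H:9]1[CH:2]=[CH:7][CH2:6][C@@H:4](C=O)[C@@H:5]1Cl`

Cyano member: `N#C/[CH:9]=[CH:2]\[CH:7]=[CH2:6].O=C/[CH:4]=[CH:5]/Cl>>N#C[C@@H:9]1[CH:2]=[CH:7][CH2:6][C@@H:4](C=O)[C@@H:5]1Cl`

Taken from left to right as drawn, the one reaction is a Diels-Alder reaction and so is the other.

Common to both members: the left-hand side holds the same chlorinated aldehyde, with the C4-C5 double bond, the formyl group on C4 and chlorine on C5. Its companion is a chain of four carbons, C6, C7, C2 and C9, drawn with double bonds at C6-C7 and C2-C9. The right-hand side is one molecule, a six-membered ring running C9, C2, C7, C6, C4, C5. Two bonds are new there: C6-C4 forms and C9-C5 forms, and between them they close the ring. C4-C5, C6-C7 and C2-C9 each drop to a single bond, and C7-C2, single on the left, rises to a double bond. No bond breaks as drawn.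

The one change between the members is the group on C9: a methoxy group, attached through its oxygen, in the methoxy member; a cyano group, attached through its carbon, in the cyano member. On the left it sits on the end carbon of the C2-C9 double bond. On the right it sits on ring atom C9, which carries the new bond to C5. So on both sides it stands directly on an atom whose bonds change, next to C2 and, on the right, C5; C4 and C6 lie further off.

One definition serves both members: right-hand side less left-hand side, taken between the separate, relaxed molecules of the two sides; reactants and products keep the structures optimised at B3LYP-D3(BJ)/def2-SVP, at whichever level their energy is computed; the four reaction energies are electronic energies, computed for the gas phase; a difference of 1.0 kcal/mol or less is too close to call; above that, the lower reaction energy is the more negative or less positive one.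

The methoxy member's reaction energy at M06-2X/def2-TZVP amounts to -40.4 kcal/mol, the cyano member's to -38.8 kcal/mol; the two differ by 1.6 kcal/mol, with the methoxy member the lower.

The reaction energies at ωB97M-V/def2-TZVP are -42.9 kcal/mol (the methoxy member) and -41.6 kcal/mol (the cyano member): the methoxy member is lower in reaction energy by 1.3 kcal/mol.

On paper, the cyano member's reaction forwards and the methoxy member's backwards add up to an exchange, whose energy is the cyano member's reaction energy less the methoxy member's.

As the level changes, the methoxy member's reaction energy shifts by -2.5 kcal/mol, the cyano member's by -2.8 kcal/mol; with its sign, the difference is +1.6 kcal/mol before and +1.3 kcal/mol after the change, 0.3 kcal/mol apart.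

For this class the count runs over 3,579 pairs, which draw on 3,823 reactions: this change of level shifts a reaction energy by 2.6 kcal/mol and the difference within a pair by 0.2 kcal/mol, median sizes; in eight pairs out of ten the difference changes by at most 0.4 kcal/mol; for the 2,149 pairs that can be ranked at M06-2X/def2-TZVP, the ranking at ωB97M-V/def2-TZVP is the same in 2,058, reversed in none and too close to call in 91; this pair is part of that count.

On a further pair from this class, estimate the difference at ωB97M-V/def2-TZVP by the one at M06-2X/def2-TZVP; eight times out of ten the two lie within 0.4 kcal/mol; the ranking is kept in 2,058 of 2,149 ranked pairs; for a single reaction energy the median shift is 2.6 kcal/mol, two times the difference's 0.2 kcal/mol or more; the 0.4 kcal/mol reflects how the differences scatter, not how accurate either level is.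

Held against that rule, this pair's difference changes by 0.3 kcal/mol, within the rule's 0.4 kcal/mol; at M06-2X/def2-TZVP as at ωB97M-V/def2-TZVP, the lower reaction energy belongs to the methoxy member.

How often such an estimate holds was counted on some computed cases of the class; for further cases it may hold less often.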